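Look at the reacting atoms in `CCOC(=O)C[C@@H:7]([CH2:2]C)[O:5][C:8](SC)=[S:1]>>CCOC(=O)C/[CH:7]=[CH:2]/C.CS[C:8](=[O:5])[SH:1]`. C7 carries O5, which is bonded to C8, and a methylene group that ends in the ethyl ester group. C8 bears S1 as a double-bonded sulfur, and it also bears a methylthio group. Next to C7 stands C2, which holds a methyl group and H2.

What does the drawing ask of these atoms? H2 must pass from C2 to S1: H2-S1 forms and H2-C2 breaks. C7-O5 breaks too. C2-C7 rises to a double bond, O5-C8 rises to a double bond, and C8-S1 drops to a single bond. As drawn, from left to right, this step is a Chugaev elimination.

Where was the saddle point found? The saddle point and the minima on both sides were optimised at B3LYP-D3(BJ)/def2-SVP in gas phase. At the saddle point the reacting atoms H2, C2, C7, O5, C8 and S1 form a ring of six atoms. Every other level is a single point on those same structures.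

What does going from the geometry's own level to each of the others do to the barrier? What follows is electronic energy at B3LYP-D3(BJ)/def2-SVP in the gas phase, with each barrier counted from the reactant at its lowest located minimum, wherever nothing else is named. Start with the two levels whose names open like that of the geometry's level. Set against B3LYP-D3(BJ)/def2-SVP, B3LYP/6-31G(d)//B3LYP-D3(BJ)/def2-SVP raises the barrier, counted from the reactant at its lowest located minimum, by 2.9 kcal/mol; both barriers are in electronic energy in the gas phase. Set against B3LYP-D3(BJ)/def2-SVP, B3LYP-D3(BJ)/def2-TZVP//B3LYP-D3(BJ)/def2-SVP moves the barrier, counted from the reactant at its lowest located minimum, by 0.6 kcal/mol: the two values count as about the same; both barriers are in electronic energy in the gas phase. Then the names change. Set against B3LYP-D3(BJ)/def2-SVP, M06-2X/def2-TZVP//B3LYP-D3(BJ)/def2-SVP raises the barrier, counted from the reactant at its lowest located minimum, by 8.5 kcal/mol; both barriers are in electronic energy in the gas phase. Another name brings another single point: set against B3LYP-D3(BJ)/def2-SVP, PBE0-D3(BJ)/def2-TZVP//B3LYP-D3(BJ)/def2-SVP raises the barrier, counted from the reactant at its lowest located minimum, by 3.1 kcal/mol; both barriers are in electronic energy in the gas phase. The round of shifts closes with a level that has its own basis set: set against B3LYP-D3(BJ)/def2-SVP, ωB97X-D/6-311+G(d,p)//B3LYP-D3(BJ)/def2-SVP raises the barrier, counted from the reactant at its lowest located minimum, by 5.1 kcal/mol; both barriers are in electronic energy in the gas phase.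

How high, then, does the saddle point stand? For this step, level after level on the same structures (the saddle point and the minima on both sides, from B3LYP-D3(BJ)/def2-SVP), the barrier in electronic energy above the reactant at its lowest located minimum in the gas phase reads 35.5 kcal/mol at B3LYP-D3(BJ)/def2-SVP, 38.4 kcal/mol at B3LYP/6-31G(d), 34.9 kcal/mol at B3LYP-D3(BJ)/def2-TZVP, 44.0 kcal/mol at M06-2X/def2-TZVP, 38.6 kcal/mol at PBE0-D3(BJ)/def2-TZVP and 40.6 kcal/mol at ωB97X-D/6-311+G(d,p).

What separates the two sides of the step at these levels? The calculation returns a 19.0 kcal/mol reaction energy at B3LYP-D3(BJ)/def2-SVP in the gas phase, in electronic energy, between the separate, relaxed molecules of the two sides. Next come an 11.0 kcal/mol reaction energy at B3LYP/6-31G(d)//B3LYP-D3(BJ)/def2-SVP in the gas phase, in electronic energy, between the separate, relaxed molecules of the two sides and an 11.9 kcal/mol reaction energy at B3LYP-D3(BJ)/def2-TZVP//B3LYP-D3(BJ)/def2-SVP in the gas phase, in electronic energy, between the separate, relaxed molecules of the two sides. After them stand a 15.5 kcal/mol reaction energy at M06-2X/def2-TZVP//B3LYP-D3(BJ)/def2-SVP in the gas phase, in electronic energy, between the separate, relaxed molecules of the two sides and a 16.1 kcal/mol reaction energy at PBE0-D3(BJ)/def2-TZVP//B3LYP-D3(BJ)/def2-SVP in the gas phase, in electronic energy, between the separate, relaxed molecules of the two sides. The round closes with a 15.2 kcal/mol reaction energy at ωB97X-D/6-311+G(d,p)//B3LYP-D3(BJ)/def2-SVP in the gas phase, in electronic energy, between the separate, relaxed molecules of the two sides.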